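`O=c1o[c:5](C(F)(F)F)[cH:1][cH:3][cH:7]1.FC(F)(F)[C:9]#[CH:4]>>O=C1O[C@:5]2(C(F)(F)F)[CH:1]=[CH:3][C@H:7]1[C:9](C(F)(F)F)=[CH:4]2`

`CO[c:5]1[cH:1][cH:3][cH:7]c(=O)[o:6]1.FC(F)(F)[C:9]#[CH:4]>>CO[C@:5]12[CH:1]=[CH:3][C@H:7](C(=O)[O:6]1)[C:9](C(F)(F)F)=[CH:4]2`

As drawn, from left to right, either reaction is a Diels-Alder reaction of a 2-pyrone with an alkyne.

The trifluoromethyl member and the methoxy member share their alkyne and the skeleton of their pyrone. The alkyne is terminal: C4 carries hydrogen, and C9 carries a trifluoromethyl group. The pyrone is a six-membered ring that contains one oxygen and a carbonyl carbon. The carbonyl carbon stands between the ring oxygen and C7; from C7 the ring runs through C3 and C1 to C5, which closes it back to the oxygen. C7, C3 and C1 each carry hydrogen. In both members two bonds form, C7-C9 and C5-C4, and no bond breaks as drawn. The triple bond C9-C4 becomes a double bond. Within the ring, C7-C3 and C1-C5 drop to single bonds, and C3-C1 rises to a double bond. The one group that is changed stands on C5: in the trifluoromethyl member it is a trifluoromethyl group, and in the methoxy member it is a methoxy group attached through its oxygen. This group therefore stands directly on a reacting atom, one that gains a bond to C4. Each product is a bridged bicycle with C5 and C7 as bridgeheads. Three bridges join them: C1 and C3, C4 and C9, and the ester unit of ring oxygen and carbonyl carbon.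

Gaps of 1.0 kcal/mol or less are left uncalled; either member's barrier starts from the separated molecules; one set of geometries, from B3LYP-D3(BJ)/def2-SVP, serves both levels; the numbers compared are electronic energies in the gas phase. At B3LYP-D3(BJ)/def2-SVP one finds a barrier of 15.1 kcal/mol for the trifluoromethyl member and of 16.4 kcal/mol for the methoxy member; between the two lies a gap of 1.3 kcal/mol, the trifluoromethyl member being the lower. At B3LYP-D3(BJ)/def2-TZVP the calculation gives 19.8 kcal/mol for the trifluoromethyl member and 20.7 kcal/mol for the methoxy member; at 0.9 kcal/mol apart the two are too close to call. The change from B3LYP-D3(BJ)/def2-SVP to B3LYP-D3(BJ)/def2-TZVP moves the trifluoromethyl member's barrier by +4.7 kcal/mol and the methoxy member's by +4.3 kcal/mol: the gap (the methoxy member's barrier less the trifluoromethyl member's) goes from +1.3 kcal/mol to +0.9 kcal/mol and so moves by 0.4 kcal/mol. With 533 pairs of 315 reactions of this class counted, the sizes of the moves have these medians: 3.7 kcal/mol for a barrier, 0.5 kcal/mol for a gap; for eight of ten gaps the move is 1.0 kcal/mol or less; of the 344 pairs whose gap is called at B3LYP-D3(BJ)/def2-SVP, the order is kept at B3LYP-D3(BJ)/def2-TZVP by 296, turned round by none and too close to call for 48; the count holds this pair too. Turning to a further pair of the class, the gap at B3LYP-D3(BJ)/def2-TZVP is usually found within 1.0 kcal/mol of the gap at B3LYP-D3(BJ)/def2-SVP; a single barrier is another matter: its median move, 3.7 kcal/mol, is at least twice the gap's, 0.5 kcal/mol; these numbers leave aside how near either level comes to the truth. Here the gap moves by 0.4 kcal/mol and so lies within the 1.0 kcal/mol that eight of ten keep; the pair's order, called at B3LYP-D3(BJ)/def2-SVP, comes too close to call at B3LYP-D3(BJ)/def2-TZVP.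

How often such an estimate holds was counted on some computed cases of the class; for further cases it may hold less often.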